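`FC(F)(F)c1cccc(/[N:4]=[CH:7]/[CH:8]=[N+:3]=[N-:6])c1`

At N4 of the open-chain reactant sits a phenyl ring, and the trifluoromethyl group stands on that ring meta to N4; the reaction as drawn is `FC(F)(F)c1cccc(/[N:4]=[CH:7]/[CH:8]=[N+:3]=[N-:6])c1>>FC(F)(F)c1cccc(-[n:4]2[n:6][n:3][cH:8][cH:7]2)c1`. As drawn, from left to right, this step is a ring closure of an alpha-diazoimine to a 1,2,3-triazole. N4 is joined by a double bond to C7, a carbon that bears one hydrogen. A single bond links C7 to C8, which bears one hydrogen as well. C8 is the carbon of the diazo group: a double bond joins it to N3, the middle nitrogen of that group, with a formal positive charge, and a further double bond joins N3 to the terminal nitrogen N6, with a formal negative charge. The chain N4, C7, C8, N3, N6 thus holds five atoms, with N4 at one end and N6 at the other. N6 carries no substituent, and the phenyl ring is the one group at N4. The bond that must form joins these two ends: N4-N6 forms. In the same step N4-C7 and C8-N3 drop to single bonds and C7-C8 rises to a double bond. New in the product is a five-membered ring of three nitrogens and two carbons, in which N4 bears the phenyl ring, C7 and N6, and the drawing is neutral at every atom. Counted from the reactant at its lowest located minimum: electronic energies, gas phase, geometries from B3LYP-D3(BJ)/def2-SVP throughout. Between B3LYP/def2-SVP and B3LYP-D3(BJ)/def2-SVP this step's barrier moves by -0.9 kcal/mol: from 8.5 kcal/mol to 7.6 kcal/mol. In its class the 92 steps computed alike have a median move of -0.7 kcal/mol; between -1.1 kcal/mol and 0.0 kcal/mol fall eight of ten moves: this step lies inside that span. The barrier at B3LYP-D3(BJ)/def2-SVP of a next step computed alike is estimated by its barrier at B3LYP/def2-SVP with the class's median added, give or take 0.7 kcal/mol: eight of ten or more of the counted steps lay inside. Left as they are, this step's two barriers are 0.9 kcal/mol apart; counting the median in, the sum is 7.8 kcal/mol, the distance 0.2 kcal/mol: within the allowance. The 92 steps counted include this step.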